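The forecaster could see the two structures, the list of bonds that change, the level and the medium. It could see no number of the calculation: no length, no charge, no energy. All it had was the drawings of the two molecules.

Partner A is `C[N:5]=[O:8]`, which bears N5 and O8, and partner B is `[NH2:7][NH:2][OH:3]`, which bears N2, O3, H7 and N7.

What has to happen between them? In partner A, N5 bears the methyl group and is double-bonded to O8. In partner B, the hydroxyl group sits on N2, and N7 carries the hydrogen H7. Two bonds form, N5-O3 and O8-H7. Two bonds break, N2-O3 and N7-H7. N5-O8 drops to a single bond, and N2-N7 rises to a double bond. The products are `C[N:5]([OH:8])[OH:3]` and `[H]/[N:7]=[N:2]\[H]`. The atoms N5, O8, H7, N7, N2 and O3 make up a ring of six atoms at the transition state.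

How hard should this be? The forecaster pictured the passage of the hydroxyl group from one nitrogen to the other as the costly part of the step. It reasoned that a heavy oxygen shared by two nitrogens would be only weakly bonded. It expected a barrier above that of a plain double hydrogen transfer. It thought that the cyclic arrangement and the polarised nitroso group would keep that barrier in check.

Where should O3 stand at the transition state? The forecaster pictured it roughly midway between N2 and N5. It expected the forming N5-O3 bond to be somewhat longer than the stretched N2-O3 bond. The forecaster judged that the transition state as a whole would be central.

How high is the barrier, then? Unless something else is named, an energy here is an electronic energy at ωB97M-V/def2-TZVP on geometries from B3LYP-D3(BJ)/def2-SVP in the gas phase, and a barrier is counted from the separated molecules. In the calculation, with the saddle point and the minima on both sides kept as optimised at B3LYP-D3(BJ)/def2-SVP, the barrier in electronic energy above the separated molecules in the gas phase comes to 32.5 kcal/mol at B3LYP-D3(BJ)/def2-SVP, 48.2 kcal/mol at M06-2X/def2-TZVP and 45.8 kcal/mol at ωB97M-V/def2-TZVP. The blind forecast of 28.0 kcal/mol for the barrier in electronic energy above the separated molecules at ωB97M-V/def2-TZVP//B3LYP-D3(BJ)/def2-SVP in the gas phase was 17.8 kcal/mol too low.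

What does it cost to bring the molecules into that shape? For the deformation of the two molecules, the electronic distortion energy of partner B at B3LYP-D3(BJ)/def2-SVP in the gas phase, 54.2 kcal/mol, is larger than that of partner A, 6.7 kcal/mol. Against that stands an electronic interaction energy of -28.3 kcal/mol between the two distorted partners at the transition state at B3LYP-D3(BJ)/def2-SVP in the gas phase.

Which way does charge move? Charges are IAO charges and bond orders are Wiberg bond orders in the IAO basis, at B3LYP-D3(BJ)/def2-SVP. The frontier orbitals come in here: the gap from the HOMO of partner B to the LUMO of partner A at B3LYP-D3(BJ)/def2-SVP, 4.5 eV, is smaller than the gap from the HOMO of partner A to the LUMO of partner B at B3LYP-D3(BJ)/def2-SVP, 7.0 eV. Across the ring, partner B has given up 0.18 e of charge at the transition state, and partner A has taken up 0.18 e of charge at the transition state. O8 holds -0.25 e on O8 at the reactant end of the path and then -0.41 e on O8 at the transition state. N7 holds -0.43 e on N7 at the reactant end of the path and then -0.22 e on N7 at the transition state.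

How far has O3 travelled by the transition state? The N2-O3 bond starts at an N2-O3 distance of 1.44 Å at the reactant end of the path and stands at an N2-O3 distance of 2.12 Å at the transition state. The forecast of 1.80 Å for N2-O3 was 0.32 Å too short. On the side of N5, the optimised structure has an N5-O3 distance of 1.90 Å. The forecast of 1.95 Å for N5-O3 was 0.05 Å too long, which counts as a hit. The guess that N5-O3 would be longer than N2-O3 did not hold.

And H7? The N7-H7 bond begins at an N7-H7 distance of 1.02 Å at the reactant end of the path and stands at an N7-H7 distance of 1.18 Å at the transition state, beside an O8-H7 distance of 1.35 Å.

What moves in the mode that crosses the barrier? The transition state carries a single imaginary frequency of 1016i cm-1. Of the stretching of the four forming and breaking bonds in the imaginary mode, O8-H7 makes up 62%. For the bond that H7 leaves, of the stretching of the four forming and breaking bonds in the imaginary mode, N7-H7 makes up 35%. For the two bonds to O3, of the stretching of the four forming and breaking bonds in the imaginary mode, N5-O3 makes up 2%, and of the stretching of the four forming and breaking bonds in the imaginary mode, N2-O3 makes up 1%.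

How far has each bond come at the transition state? The remaining two ring bonds carry a bond order of 1.40 for N5-O8 at the transition state and a bond order of 1.70 for N2-N7. For the oxygen that moves, N2-O3 stands at 67% of its change in bond order, and N5-O3 stands at 55% of its change in bond order. For the hydrogen that moves, N7-H7 stands at 40% of its change in bond order, and O8-H7 stands at 39% of its change in bond order. On average the four forming and breaking bonds stand at 50% of their change in bond order. The blind forecast that the transition state would be central holds: this is a central transition state.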